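`C[C:9](C)([C:2]#[CH:3])[O:6][S@@:1](=O)C#N`

The bonds to be made and broken, C3-S1 and C9-O6, carry their labels in `C[C:9](C)([C:2]#[CH:3])[O:6][S@@:1](=O)C#N>>C[C:9](C)=[C:2]=[CH:3][S@:1](=O)(C#N)=[O:6]`. The step drawn here, read from left to right, is a [2,3] rearrangement of a propargyl sulfinate to an allenyl sulfone. On the reactant side, S1 carries one doubly bonded oxygen, a cyano group and O6, and O6 links S1 to C9. C9 bears two methyl groups and the alkyne carbon C2, and the triple bond C3-C2 ends in C3, which carries one hydrogen. The product is an allene with a sulfonyl cyanide at one end. C9 and C3 are the two ends of the allene, C2 is its middle carbon, and C2-C9 and C3-C2 are both drawn as double bonds. C9 carries the two methyl groups, and C3 carries one hydrogen and S1 through the new bond C3-S1. C9-O6 is gone, so O6 is bonded to sulfur alone, and O6-S1 is drawn as a double bond. S1 in the product carries two doubly bonded oxygens, O6 among them, the cyano group and C3. The reacting atoms S1, O6, C9, C2 and C3 form a ring of five atoms at the transition state. By reaction energy is meant the difference between the reactant and the product, each at its lowest located minimum; both levels are run on one set of geometries, from B3LYP-D3(BJ)/def2-SVP; electronic energies in the gas phase are used throughout. The reaction energy of this step is -0.7 kcal/mol at B3LYP-D3(BJ)/def2-SVP, -15.6 kcal/mol at B3LYP-D3(BJ)/def2-TZVP: a shift of -14.9 kcal/mol. Within the class, over 78 counted steps, the median shift is -14.3 kcal/mol and eight of ten fall between -15.3 kcal/mol and -13.1 kcal/mol; this step, one of those counted, lies inside that span. On a further step of the class, the reaction energy at B3LYP-D3(BJ)/def2-TZVP is estimated as the one at B3LYP-D3(BJ)/def2-SVP less 14.3 kcal/mol, usually to within 1.2 kcal/mol, as far as that span reaches from the median; such a margin covers the move from one level to the other and says nothing of the error left at the second. Worked on this step, -0.7 kcal/mol less 14.3 kcal/mol makes -15.0 kcal/mol; the calculation at B3LYP-D3(BJ)/def2-TZVP has -15.6 kcal/mol; 0.6 kcal/mol apart, inside the margin.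

How often such an estimate holds was counted on some computed cases of the class; for further cases it may hold less often.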